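`[CH:6]#[N+:4][O-:5].COC[C:1](C(F)F)=[O:2]>>COC[C@@:1]1(C(F)F)[O:5][N:4]=[CH:6][O:2]1`

`FC(F)(F)[C:6]#[N+:4][O-:5].COC[C:1](C(F)F)=[O:2]>>COC[C@@:1]1(C(F)F)[O:5][N:4]=[C:6](C(F)(F)F)[O:2]1`

Read from left to right, both reactions drawn here are of one class: each is a 1,3-dipolar cycloaddition of a nitrile oxide to a carbonyl group.

The single change between the two structures is the group on C6: the hydrogen member has a hydrogen there, and the trifluoromethyl member has a trifluoromethyl group. In each reaction the nitrile oxide has C6 triple-bonded to N4 and N4 bonded to O5, with a formal plus charge on N4 and a formal minus charge on O5. Its partner is the same ketone in both members: C1 is the carbonyl carbon, O2 the carbonyl oxygen, and C1 carries a difluoromethyl group and a methoxymethyl group. Two bonds form, C6-O2 and O5-C1, so the two ends of the nitrile oxide close onto the two ends of the carbonyl group. C6-N4 drops to a double bond, and O2-C1 drops to a single bond. Every atom of both starting molecules ends up in the product, and nothing is split off. The changed group stands directly on C6, one of the atoms that takes a new bond, and it stays on that carbon. The difluoromethyl and methoxymethyl groups stay on C1, the other carbon that takes a new bond. Each product is a neutral five-membered ring that runs C1, O5, N4, C6, O2 and back to C1.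

Gaps of 1.0 kcal/mol or less are left uncalled; the level B3LYP-D3(BJ)/def2-SVP and the gas phase apply to every barrier here; the two barriers have the same kind of zero: the separated molecules; the geometries come from B3LYP-D3(BJ)/def2-SVP for both kinds of energy, the harmonic frequencies from the same level; the free energies are for 298.15 K, each molecule taken as an ideal gas at 1 atm; two freely moving molecules have become one body at the saddle point, which trades translation and rotation for vibration, and the free energy counts this trade where the electronic energy does not.

The hydrogen member comes to a barrier of 10.3 kcal/mol in electronic energy, the trifluoromethyl member to one of 8.6 kcal/mol; the gap is 1.7 kcal/mol, and the lower barrier is the trifluoromethyl member's.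

In free energy, the hydrogen member has a barrier of 23.8 kcal/mol and the trifluoromethyl member one of 23.3 kcal/mol: the two lie 0.5 kcal/mol apart, too close to call.

Between electronic energy and free energy the two barriers move by +13.5 kcal/mol (the hydrogen member) and +14.7 kcal/mol (the trifluoromethyl member); with its sign, as the trifluoromethyl member's barrier less the hydrogen member's, the gap reads -1.7 kcal/mol and then -0.5 kcal/mol: a move of 1.2 kcal/mol.

Across 38 counted pairs of 39 reactions in this class, the median size of a barrier's move is 13.4 kcal/mol, that of a gap's move 0.6 kcal/mol; 1.4 kcal/mol or less is the move of eight gaps in ten; 33 of the pairs have a gap that is called in electronic energy: in free energy the order is kept in 28 of these, turned round in none and too close to call in 5; this pair is one of those counted.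

Where a further pair of the class comes in, what the gap is in electronic energy serves as the estimate in free energy, and eight of ten stay within 1.4 kcal/mol of that; against a gap's 0.6 kcal/mol, a barrier's own median move is 13.4 kcal/mol: twice as much or more; these numbers leave aside how near the harmonic treatment comes to the truth.

Worked on this pair: a move of 1.2 kcal/mol, within the allowance of 1.4 kcal/mol; and the order that is called in electronic energy cannot be called in free energy.

How often such an estimate holds was counted on some computed cases of the class; for further cases it may hold less often.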